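In `CC(=O)[C:2]1=[CH:9][CH2:4][CH2:12][CH:10]=[C:7]1C.[CH:13]#[CH:11]>>CC(=O)[c:2]1[cH:9][cH:4][cH:12][cH:10][c:7]1C.[CH2:13]=[CH2:11]`, the ring on the left carries an acetyl group on C2 and a methyl group on C7, and the two neighbouring ring carbons C4 and C12 carry two hydrogens each. As drawn, from left to right, this step is a transfer of two hydrogens from a cyclohexadiene to an alkyne, drawn as one step. The ring has six carbons, with double bonds between C2 and C9 and between C7 and C10. C9 joins C2 to C4, and C10 joins C7 to C12, so the acetyl and methyl groups each stand two ring bonds away from a carbon that gives up a hydrogen. The alkyne is acetylene: C13 and C11 share a triple bond and each bears one hydrogen. Two bonds break, H4-C4 and C12-H12, and two form, H4-C13 and H12-C11. C13-C11 drops from a triple to a double bond. In the ring, C4-C12, C4-C9 and C12-C10 gain double-bond character. The new ring is a benzene ring in which C4 and C12 each bear one hydrogen, and the new alkene is ethene, with the former H4 on C13 and the former H12 on C11. Electronic energies in the gas phase, barriers from the separated molecules; both levels on geometries from B3LYP-D3(BJ)/def2-SVP. +11.2 kcal/mol: by so much this step's barrier moves from B3LYP-D3(BJ)/def2-SVP, 22.9 kcal/mol, to ωB97M-V/def2-TZVP, 34.1 kcal/mol. In its class 46 steps are computed alike, median move +11.0 kcal/mol; the middle eight tenths reach from +10.8 kcal/mol to +11.4 kcal/mol: this step lies inside that span. Take what B3LYP-D3(BJ)/def2-SVP gives for the barrier of a next step computed alike, add the class's median, and the result estimates the ωB97M-V/def2-TZVP barrier within an allowance of 0.4 kcal/mol: eight of ten or more of the counted steps lay inside. Left as it stands, this step's 22.9 kcal/mol at B3LYP-D3(BJ)/def2-SVP lies 11.2 kcal/mol from its barrier at ωB97M-V/def2-TZVP; with the median added the sum reads 33.9 kcal/mol and misses by 0.2 kcal/mol: within the allowance. This step is not among the 46 steps counted.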